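In the reaction `C[Si](C)(C)[c:9]1o[cH:5][cH:7][cH:6]1.FC[CH:8]=[O:1]>>C[Si](C)(C)[C@:9]12O[C@H:5]([CH:7]=[CH:6]1)[C@@H:8](CF)[O:1]2`, the five-membered furan ring carries a trimethylsilyl group on C9, a ring carbon bonded to the ring oxygen. C5, the other carbon bonded to that oxygen, bears a hydrogen. In the aldehyde partner, the carbonyl carbon C8 is bonded to a fluoromethyl group and doubly bonded to O1. As drawn, from left to right, this step is a hetero-Diels-Alder reaction of a diene with a heterodienophile. Two bonds form: C5-C8 joins the hydrogen-bearing ring carbon to the carbonyl carbon, and C9-O1 joins the silyl-bearing ring carbon to the carbonyl oxygen. Within the old furan ring, C7-C6 rises to a double bond. C5-C7 drops to a single bond, and C6-C9 drops to a single bond. C8-O1 also drops to a single bond. At the exo transition state, the reacting atoms form a ring of six atoms.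

The forecaster reasoned that the step had to pay for the stabilisation of the furan ring and for a strong carbon-oxygen pi bond. It reasoned that carbonyl partners were poorer than alkenes. The forecaster judged furan a reluctant diene. Both points should push the barrier up. The fluoromethyl group on C8 was expected to make the carbonyl more electrophilic and to lower the barrier somewhat. The two new sigma bonds should offset the losses, and the forecaster expected the step to end downhill.

How high is the barrier, then? What follows is electronic energy at ωB97M-V/def2-TZVP on geometries from B3LYP-D3(BJ)/def2-SVP in the gas phase, with each barrier counted from the separated molecules, wherever nothing else is named. The calculation gives a barrier of 19.1 kcal/mol at ωB97M-V/def2-TZVP//B3LYP-D3(BJ)/def2-SVP in the gas phase, in electronic energy, above the separated molecules. The blind forecast of 27.0 kcal/mol for the barrier in electronic energy above the separated molecules at ωB97M-V/def2-TZVP//B3LYP-D3(BJ)/def2-SVP in the gas phase came out 7.9 kcal/mol too high.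

The next question is how far this height moves when the method changes and the structures stay fixed. On the geometries optimised at B3LYP-D3(BJ)/def2-SVP, the saddle point's and those of the minima on both sides, the barrier in electronic energy above the separated molecules in the gas phase comes to 16.1 kcal/mol at B3LYP-D3(BJ)/def2-SVP, 16.1 kcal/mol at M06-2X/6-31G(d), 20.8 kcal/mol at M06-2X/def2-TZVP and 19.1 kcal/mol at ωB97M-V/def2-TZVP. Pair by pair, from B3LYP-D3(BJ)/def2-SVP to M06-2X/6-31G(d)//B3LYP-D3(BJ)/def2-SVP the barrier, counted from the separated molecules, moves by 0.0 kcal/mol: the two values count as about the same; both barriers are in electronic energy in the gas phase. In the next pair, with B3LYP-D3(BJ)/def2-SVP as the reference, M06-2X/def2-TZVP//B3LYP-D3(BJ)/def2-SVP gives a barrier, counted from the separated molecules, that is 4.7 kcal/mol higher, in electronic energy in the gas phase.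

Continuum media come last. At B3LYP-D3(BJ)/def2-SVP, in electronic energy, a conductor-like polarizable continuum model of acetonitrile in place of the gas phase raises the barrier, counted from the separated molecules, by 1.3 kcal/mol. Alongside it, at B3LYP-D3(BJ)/def2-SVP, in electronic energy, the SMD (solvation model based on density) continuum model of acetonitrile in place of the gas phase raises the barrier, counted from the separated molecules, by 1.3 kcal/mol. Two further continuum models complete the comparison. At B3LYP-D3(BJ)/def2-SVP, in electronic energy, a conductor-like polarizable continuum model of toluene in place of the gas phase moves the barrier, counted from the separated molecules, by 0.7 kcal/mol: the two values count as about the same. The last of the four media gives this result: at B3LYP-D3(BJ)/def2-SVP, in electronic energy, the SMD (solvation model based on density) continuum model of toluene in place of the gas phase moves the barrier, counted from the separated molecules, by 0.8 kcal/mol: the two values count as about the same.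

The path leads on to the bridged product. The step has a 14.4 kcal/mol reaction energy at B3LYP-D3(BJ)/def2-SVP in the gas phase, in electronic energy, between the minima at the two ends of the path. It also has a 7.9 kcal/mol reaction energy at ωB97M-V/def2-TZVP//B3LYP-D3(BJ)/def2-SVP in the gas phase, in electronic energy, between the minima at the two ends of the path. The calculation adds a 1.9 kcal/mol reaction energy at ωB97M-V/def2-TZVP//B3LYP-D3(BJ)/def2-SVP in the gas phase, in electronic energy, between the separate, relaxed molecules of the two sides. The blind forecast of -3.0 kcal/mol for the reaction energy in electronic energy between the separate, relaxed molecules of the two sides at ωB97M-V/def2-TZVP//B3LYP-D3(BJ)/def2-SVP in the gas phase came out 4.9 kcal/mol too low.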